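A: Here is the step as drawn: `FC(F)c1ccc2[c:2]([C:8](=[O:9])[O-:6])[n:1][o:4][c:7]2c1>>[O:9]=[C:8]=[O:6].FC(F)c1ccc([C:2]#[N:1])[c:7]([O-:4])c1`. On the left, C2 carries the carboxylate group through C8. C2 is also joined to N1, N1 to O4, and O4 to C7 of the benzene ring. The difluoromethyl group stands on that benzene ring, two ring bonds away from C7.

B: Which bonds have to break?

A: C8-C2 breaks and N1-O4 breaks. On the right, C2 and N1 make up the cyano group, O4 carries the formal negative charge on C7, and C8 has become the carbon of carbon dioxide.

As drawn, from left to right, this step is a Kemp decarboxylation, in which a 1,2-benzisoxazole-3-carboxylate loses carbon dioxide as the N-O bond breaks, drawn as one step.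

B: That leaves the real questions open. Do the two bonds go at the same time, or does one go in advance of the other? What are the lengths at the saddle point?

A: The optimised reactant has C8-C2 at 1.53 Å at the reactant end of the path and N1-O4 at 1.40 Å. The saddle point shows lengths of 1.80 Å for C8-C2 and 2.11 Å for N1-O4 at the transition state.

B: How far has each bond come there?

A: The charges are IAO charges and the bond orders are of Wiberg's kind, in the IAO basis, at B3LYP-D3(BJ)/ma-def2-SVP (with p functions on hydrogen). In those terms the saddle point has a C8-C2 bond order of 0.51 at the transition state and an N1-O4 bond order of 0.36. C8-C2 has covered 45% of the way to its product bond order, and N1-O4 has covered 66% of the way to its product bond order. Along the path C8-C2 lags behind N1-O4. This is a central transition state, and the path runs in one stage.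

B: What happens to the charge on O4 along the way?

A: The calculation has O4 with a charge of -0.20 e at the reactant end of the path and O4 with a charge of -0.51 e at the transition state.

B: How high is the barrier?

A: Unless something else is named, barriers are counted from the minimum at the reactant end of the path and given in free energy (harmonic, 1 atm), in a conductor-like polarizable continuum model of acetonitrile, at ωB97M-V/def2-TZVP//B3LYP-D3(BJ)/ma-def2-SVP (with p functions on hydrogen); the geometries were optimised in that medium too. The computed climb comes out as a 24.9 kcal/mol barrier in free energy (harmonic, 1 atm) above the minimum at the reactant end of the path at ωB97M-V/def2-TZVP//B3LYP-D3(BJ)/ma-def2-SVP (with p functions on hydrogen) in a conductor-like polarizable continuum model of acetonitrile.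

B: What does placing the anion in the continuum do to the barrier?

A: The barrier, counted from the reactant at its lowest located minimum, rises by 12.6 kcal/mol on the way from the gas phase into a conductor-like polarizable continuum model of acetonitrile, at B3LYP-D3(BJ)/ma-def2-SVP (with p functions on hydrogen), both on the geometries optimised in a conductor-like polarizable continuum model of acetonitrile, in electronic energy.

B: And where does the step end?

A: The path closes with a -32.3 kcal/mol reaction energy in free energy (harmonic, 1 atm) between the minima at the two ends of the path at ωB97M-V/def2-TZVP//B3LYP-D3(BJ)/ma-def2-SVP (with p functions on hydrogen) in a conductor-like polarizable continuum model of acetonitrile.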